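Question: for the rearrangement `C[O:9][C:7](=O)[CH:4](C)[O:8]N>>C[O:9][CH:4](C)[C:7](=O)[O:8]N`, describe the transition state and give the energies of the step.

What does the saddle point look like when two oxygen substituents on neighbouring carbons trade places? The answer begins with the drawn structures. In the reactant `C[O:9][C:7](=O)[CH:4](C)[O:8]N`, the methoxy oxygen O9 is bonded to the carbonyl carbon C7, and the oxygen O8, which carries the amino group, is bonded to C4. C4 also carries a methyl group and a hydrogen, and it is bonded directly to C7. In the product `C[O:9][CH:4](C)[C:7](=O)[O:8]N`, O9 is bonded to C4 and O8 is bonded to C7, while the bond between the two carbons and the carbonyl oxygen are drawn the same on both sides. Four bonds change. C4-O9 forms and C7-O8 forms. C4-O8 breaks and C7-O9 breaks. The reacting atoms C4, O8, C7 and O9 make up a ring of four atoms at the transition state, with each oxygen held between the two carbons.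

Three questions are open. How long are the four bonds at the saddle point? Do the two bonds to C7 differ from the two bonds to C4? How far has each bond come?

On the distances, the calculation gives C4-O9 at 2.18 Å and C7-O8 at 1.50 Å and C4-O8 at 2.25 Å and C7-O9 at 1.50 Å at the transition state. The two contacts of one and the same oxygen, O8, can be set side by side: C7-O8 at the transition state, 1.50 Å, is shorter than C4-O8, 2.25 Å.

To put a figure on the bonding, a convention is needed: bond orders are Wiberg bond orders in the IAO basis and charges are IAO charges, at B3LYP-D3(BJ)/def2-SVP on the data set's geometries. For the two forming bonds the calculation finds that the bond order of C7-O8 at the transition state, 0.75, is larger than that of C4-O9, 0.27. For the two breaking bonds it finds that the bond order of C4-O8 at the transition state, 0.22, is smaller than that of C7-O9, 0.74. Each bond can also be judged against its own change between reactant and product. On the forming pair: C4-O9 stands at 26% of its change in bond order at the transition state, and C7-O8 stands at 68% of its change in bond order. On the breaking pair: C4-O8 stands at 78% of its change in bond order, and C7-O9 stands at 34% of its change in bond order. Two comparisons are secure, namely that C7-O8 is further along than C4-O9 at the transition state, and that at the transition state, C4-O8 is further along than C7-O9. How even is the change across the four bonds? The calculation gives a synchronicity of 0.72 at the transition state. Which side does the saddle point look like? Here on average the four forming and breaking bonds stand at 52% of their change in bond order at the transition state, and this is a central transition state.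

How is charge spread over the ring of four? The calculation puts 0.54 e on C7 at the transition state and 0.10 e on C4, and the two oxygens carry -0.32 e on O8 and -0.39 e on O9.

Now the energies, with the convention that energies are given in electronic energy at B3LYP-D3/TZVP in the gas phase, unless something else is named, and a barrier is counted from the reactant as the data set optimised it on its own. The saddle point and the energies, at B3LYP-D3/TZVP, come from the RGD1 data set, which assigned the saddle point to this reaction with a trained classifier and reports no path followed from it at a DFT level; ours, on the data set's geometries, are the bond orders and charges, at B3LYP-D3(BJ)/def2-SVP. How high is the climb? The calculation gives a barrier in electronic energy at B3LYP-D3/TZVP in the gas phase (above the reactant as the data set optimised it on its own) that comes to 77.0 kcal/mol. How do the two sides compare? The calculation gives a reaction energy of 1.6 kcal/mol in electronic energy at B3LYP-D3/TZVP in the gas phase (between the molecules of the two sides, each as the data set optimised it on its own). For the way back the calculation gives a 75.5 kcal/mol reverse barrier in electronic energy at B3LYP-D3/TZVP in the gas phase (above the product as the data set optimised it on its own).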